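Two bonds have to be made and two broken in `C[S:7]c1ccoc1.Clc1ccc([C:2](=[O:8])[O:3][OH:4])cc1>>C[S@:7](c1ccoc1)=[O:4].Clc1ccc([C:2]([OH:8])=[O:3])cc1`: S7-O4 and H4-O8 form, and O4-H4 and O4-O3 break. Start with the sulfide. S7 carries a methyl group and a furan ring, and the ring carbon bonded to S7 is separated from the ring oxygen by one carbon. Counting attachments at S7 gives two in the sulfide and three in the sulfoxide product, where O4 is drawn with a double bond and the sulfur with a defined configuration. The methyl group and the furan ring stay on S7 throughout.

The oxidant is a peroxy acid. Its chain runs from C2 through O3 to O4, H4 stands on O4, and C2 also bears O8 as a carbonyl oxygen. The six-carbon ring attached to C2 carries a chlorine atom in the para position, and no bond of either ring changes.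

Now take O4. O4-O3 breaks and S7-O4 forms, so this atom passes from the peroxy chain to sulfur. It starts with two single bonds, to O3 and H4, and ends bonded to S7 alone.

H4 has its own route. O4-H4 breaks and H4-O8 forms, so this hydrogen passes from one end of the chain O4, O3, C2, O8 to the other end. That rewrites the acid group: O3-C2 rises to a double bond, and C2-O8 drops to a single bond. O3 and O8 thus exchange roles at C2, and the second product is a para-chlorobenzoic acid whose hydroxyl oxygen is O8.

All six changes belong to the same step, so one saddle point stands between the two ends of the path. How high does that saddle point stand?

Energies are electronic, at B3LYP-D3(BJ)/def2-SVP; the barrier is counted from the complex of the two partners; each number in a solvent rests on single points at the gas-phase geometries and is set against the gas phase; 0.5 kcal/mol or less counts as about the same. The calculation finds a barrier of 11.6 kcal/mol in the gas phase. For acetonitrile, the conductor-like model lowers the barrier by 2.5 kcal/mol; SMD lowers it by 1.3 kcal/mol. For toluene, the conductor-like model lowers the barrier by 1.3 kcal/mol; SMD lowers it by 0.7 kcal/mol. In the conductor-like model the barrier comes out 1.2 kcal/mol lower in acetonitrile than in toluene. The charges are IAO charges. The named atoms are S7 of the sulfide, the peroxy oxygens O3 and O4, the carbonyl carbon C2, the carbonyl oxygen O8 and the hydrogen H4; at them S7-O4 and H4-O8 form, O4-H4 and O4-O3 break, O3-C2 rises to a double bond and C2-O8 drops to a single bond. At the transition state the named atoms bear 0.69 e more charge, signs aside, than at the reactant end of the path. Take 100 steps computed alike whose named atoms bear over 0.10 e more charge, signs aside, at the transition state: acetonitrile in the conductor-like model lowers the barrier in 62 of them, leaves it about the same in 21 and raises it in 17; this step is among the 62 with the lower barrier; in SMD acetonitrile lowers this step's barrier.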